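In `FC(F)(F)[C:10]([CH:8]=[C:3]=[O:2])=[O:4].Cl[C:5]#[CH:9]>>FC(F)(F)[c:10]1[cH:8][c:3](=[O:2])[c:5](Cl)[cH:9][o:4]1` the bonds to be made are O4-C9 and C3-C5, and no bond has to be broken outright. As drawn, from left to right, this step is a [4+2] cycloaddition of an alpha-oxoketene with an alkyne to a 4H-pyran-4-one.

One reactant, `FC(F)(F)[C:10]([CH:8]=[C:3]=[O:2])=[O:4]`, is an open chain of four carbons when the carbon of the trifluoromethyl group is counted. C3 is the central carbon of the ketene unit: it is doubly bonded to O2 on one side and to C8 on the other, and it carries no hydrogen. C8 bears one hydrogen and is singly bonded to C10. C10 is a ketone carbon: it is doubly bonded to O4, carries the trifluoromethyl group and has no hydrogen. The atoms O4, C10, C8 and C3 form the four-atom unit of the cycloaddition, with O4 and C3 as its two ends.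

The other reactant, `Cl[C:5]#[CH:9]`, supplies the two-atom unit. Its carbons C5 and C9 are joined by a triple bond; C5 bears the chlorine and C9 bears one hydrogen. As drawn, the ends pair up in one specific way: O4 bonds to the hydrogen-bearing C9, and C3 bonds to the chlorine-bearing C5.

Within the four-atom unit, O4-C10 drops to a single bond, C10-C8 rises to a double bond, and C8-C3 drops to a single bond. The triple bond C9-C5 becomes a double bond.

What is new in the product, `FC(F)(F)[c:10]1[cH:8][c:3](=[O:2])[c:5](Cl)[cH:9][o:4]1`, is a six-membered ring with O4 as its only ring oxygen. O4 now bears C10 and C9, and C3, a ring ketone carbon with O2 outside the ring, now bears C5 and its chlorine.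

Both barriers count from the separated molecules, at B3LYP-D3(BJ)/def2-SVP, with geometries and harmonic frequencies of that level, as ideal gases at 298.15 K and 1 atm each; in this class two molecules meet at the saddle point. From electronic to Gibbs free energy a barrier adds three changes: zero-point energy, thermal enthalpy, and entropy times minus the temperature. The barrier goes from 17.0 kcal/mol in electronic energy to 29.1 kcal/mol in free energy: by +12.1 kcal/mol. By itself the entropy term is +11.9 kcal/mol: two molecules that moved freely are one unit at the saddle point, and that motion is now vibration. 239 reactions counted for the class: a median correction of +12.7 kcal/mol, four in five between +11.4 kcal/mol and +13.9 kcal/mol; here it lies inside that range. For a further reaction of the class: its electronic barrier plus 12.7 kcal/mol, margin 1.3 kcal/mol: enough in at least four of five counted reactions. 17.0 kcal/mol plus 12.7 kcal/mol makes 29.7 kcal/mol; computed: 29.1 kcal/mol; the gap, 0.6 kcal/mol, lies inside the margin. On the same geometries the more reliable ωB97M-V/def2-TZVP gives this step an electronic barrier of 25.0 kcal/mol.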